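Let us put `O=[C:6]=[N:9][NH:2][CH:8]=O>>O=[C:6]1[N:9]([CH:8]=O)[NH:2]1` on the board and begin where the forecaster began. On seeing the structures, the forecaster pictured one rearrangement in which the formyl group would move from one nitrogen to its neighbour while a small ring closes.

We can read the bookkeeping from the drawing. In `O=[C:6]=[N:9][NH:2][CH:8]=O` the formyl carbon C8 sits on N2, and N2 is bonded to N9 of the isocyanate group. In `O=[C:6]1[N:9]([CH:8]=O)[NH:2]1` C8 sits on N9. N2-C8 breaks, C8-N9 forms, and N2-C6 forms. The drawn product has a ring of three atoms, namely C6, N9 and N2.

Now the reasoning toward the numbers. The forecaster argued that the migrating carbon would have to bridge two nitrogens that are themselves bonded, with poor overlap in that arrangement. It reasoned that the isocyanate group would have to bend out of its linear shape and should give up the stabilisation of its cumulated double bonds. The forecaster thought that the small ring would be costly and that the formyl group should give up its amide conjugation during the shift. The forecaster concluded that the product should lie well above the open reactant, and that the transition state should therefore look like the product. For N2-C6 the forecaster expected a bond already well on its way, yet still longer than a ring bond. For N2-C8 it expected a substantial stretch, since the formyl group should be largely detached from N2 before N9 could take it. From all these costs the forecaster expected a high barrier.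

We turn to the optimised saddle point, where the reacting atoms form a ring of four atoms. We look at the ring closure and find N2-C6 at 1.47 Å at the transition state, against N2-C6 at 1.38 Å at the product end of the path. On this closing distance: the blind forecast of 1.75 Å for N2-C6 at the transition state was 0.28 Å too long. The bond that lets the formyl group go starts as N2-C8 at 1.37 Å at the reactant end of the path, and the saddle point has N2-C8 at 1.72 Å at the transition state. The forecast of 1.85 Å for N2-C8 was 0.13 Å too long, which counts as a hit. The formyl carbon then has two nitrogen partners, and C8-N9 at the transition state, 1.70 Å, and N2-C8, 1.72 Å, are about the same.

How far has each bond come? One convention for that question: by bond order is meant the Wiberg bond order in the IAO basis, by charge the IAO charge, at B3LYP-D3(BJ)/def2-SVP. For the ring closure, N2-C6 has covered 78% of the way to its product bond order at the transition state. For the two bonds of the migrating carbon, N2-C8 has covered 57% of the way to its product bond order, and C8-N9 has covered 52% of the way to its product bond order. As a summary figure, on average the three forming and breaking bonds stand at 62% of their change in bond order. As for where the saddle point lies on the path, the blind forecast that the transition state would be late holds: the transition state is late.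

What is left is the energy, and we fix our convention: the level is M06-2X/def2-TZVP//B3LYP-D3(BJ)/def2-SVP in the gas phase and the energies are given in electronic energy, unless something else is named; a barrier is counted from the minimum at the reactant end of the path. The two end points are separated by a reaction energy in electronic energy between the minima at the two ends of the path at M06-2X/def2-TZVP//B3LYP-D3(BJ)/def2-SVP in the gas phase that comes to 27.0 kcal/mol. For the climb itself the calculation gives a 59.0 kcal/mol barrier in electronic energy above the minimum at the reactant end of the path at M06-2X/def2-TZVP//B3LYP-D3(BJ)/def2-SVP in the gas phase. With that height on the board, the blind forecast of 60.0 kcal/mol for the barrier in electronic energy above the minimum at the reactant end of the path at M06-2X/def2-TZVP//B3LYP-D3(BJ)/def2-SVP in the gas phase was 1.0 kcal/mol too high, which counts as a hit.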